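The groups around the reacting atoms can be read straight from the drawing, `[CH:9]#[N+:2][NH-:1].CC[N:8]=[C:7](C)C>>CC[N:8]1[CH:9]=[N:2][NH:1][C:7]1(C)C`. On the left, C9 carries one hydrogen and is triply bonded to N2, which bears a formal positive charge, and N1, with one hydrogen of its own, bears a formal negative charge. In the other molecule, C7 carries two methyl groups and a double bond to N8, and N8 carries an ethyl group. Partner A is `[CH:9]#[N+:2][NH-:1]`, which bears N1, N2 and C9, and partner B is `CC[N:8]=[C:7](C)C`, which bears C7 and N8. As drawn, from left to right, this step is a 1,3-dipolar cycloaddition of a nitrile imine to an imine.

Which bonds have to change? Two bonds have to form, C9-N8 and N1-C7, and with them a ring of five atoms closes: N1, N2, C9, N8 and C7. C9-N2 drops to a double bond, and N8-C7 drops to a single bond. Three things are open: does the new ring close in one go, which of the two new bonds comes further on the way, and which partner hands over electrons?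

How far apart are the atoms of the two new bonds at the saddle point? The optimised structure has lengths of 2.02 Å for C9-N8 and 2.86 Å for N1-C7 at the transition state. The finished ring has a C9-N8 distance of 1.39 Å at the product end of the path and an N1-C7 distance of 1.48 Å.

How far has each bond come? Here, by bond order is meant the Wiberg bond order in the IAO basis, by charge the IAO charge, at B3LYP-D3(BJ)/def2-SVP. The saddle point has C9-N8 with a bond order of 0.35 at the transition state and N1-C7 with a bond order of 0.06. C9-N8 has made 31% of its change in bond order, and N1-C7 has made 6% of its change in bond order. Along the path C9-N8 changes before N1-C7.

Is there an intermediate on the way? The path runs in two stages through a single transition state, with no minimum between them. Where does the saddle point lie between the two ends? The two forming bonds have made 18% of their change in bond order on average at the transition state, and the saddle point is early.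

Which partner hands over electrons on the way to the saddle point? Partner B has given up 0.20 e of charge at the transition state, and partner A has taken up 0.20 e of charge at the transition state. On the side of the orbitals, the gap from the HOMO of partner A to the LUMO of partner B at B3LYP-D3(BJ)/def2-SVP, 6.7 eV, is larger than the gap from the HOMO of partner B to the LUMO of partner A at B3LYP-D3(BJ)/def2-SVP, 5.7 eV.

The energies remain. For all that comes next, energies are given in electronic energy at ωB97M-V/def2-TZVP//B3LYP-D3(BJ)/def2-SVP in the gas phase, unless something else is named, and a barrier is counted from the complex of the two partners. What does it cost to bend each partner into its shape at the saddle point? The electronic distortion energy of partner A at B3LYP-D3(BJ)/def2-SVP in the gas phase, 13.2 kcal/mol, is larger than that of partner B, 0.9 kcal/mol. Set against this, the calculation has an electronic interaction energy of -13.8 kcal/mol between the two distorted partners at the transition state at B3LYP-D3(BJ)/def2-SVP in the gas phase.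

How high is the climb, then? The calculation gives an 8.8 kcal/mol barrier in electronic energy above the complex of the two partners at ωB97M-V/def2-TZVP//B3LYP-D3(BJ)/def2-SVP in the gas phase. And where does the step end? The path closes with a -57.7 kcal/mol reaction energy in electronic energy between the minima at the two ends of the path at ωB97M-V/def2-TZVP//B3LYP-D3(BJ)/def2-SVP in the gas phase.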